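How far along its path does the saddle point of `[CH:3]#[N+:5][O-:6].C[C:2](C(F)(F)F)=[O:8]>>C[C@@:2]1(C(F)(F)F)[O:6][N:5]=[CH:3][O:8]1` lie, and where does that stand among steps of its kind?

Start with the bonds that have to be made: C3-O8 forms and O6-C2 forms, and these are the two new bonds of the step. Two bonds already present change as drawn: C3-N5 drops to a double bond and O8-C2 drops to a single bond. No bond is lost outright. The step drawn here, read from left to right, is a 1,3-dipolar cycloaddition of a nitrile oxide to a carbonyl group.

Now take the molecules one at a time, reading each from its structure. The nitrile oxide, `[CH:3]#[N+:5][O-:6]`, is a chain of three heavy atoms, C3, N5 and O6. C3 carries one hydrogen and is joined to N5 by a triple bond. N5 bears the formal positive charge, and O6, bonded to N5 alone, bears the formal negative charge. The other partner, `C[C:2](=[O:8])C(F)(F)F`, is a ketone with no formal charges. Its carbonyl carbon C2 is double-bonded to O8 and carries two groups: a methyl group and a trifluoromethyl group. Every carbon substituent at the reacting atoms therefore sits on C2, while C3 has its hydrogen, and N5, O6 and O8 carry no group at all.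

Next, follow the atoms into the product, `C[C@:2]1(C(F)(F)F)[O:8][CH:3]=[N:5][O:6]1`. The carbonyl oxygen O8 ends up on C3, the carbon of the nitrile oxide, and the nitrile oxide's oxygen O6 ends up on the carbonyl carbon C2. Walking round the product from C2, we pass O6, N5, C3 and O8 and come back to C2, which makes a five-membered ring of two carbons, two oxygens and one nitrogen. C3 keeps its hydrogen and stands in a double bond to N5. C2 now carries O6, O8, the methyl group and the trifluoromethyl group, four different neighbours, and the product is drawn with that centre in one configuration. The formal charges of the nitrile oxide are gone.

At the saddle point the reacting atoms form a ring of five atoms, and a path leads from it down to both ends. How far have C3-O8 and O6-C2 come at that point?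

How far a bond has come means the share that it has made of its change in Wiberg bond order between the path's two ends; energies are electronic, at B3LYP-D3(BJ)/def2-SVP, in the gas phase, counted from the complex of the two partners. The step has a barrier of 17.3 kcal/mol and a reaction energy of -27.8 kcal/mol. The saddle point has C3-O8 at 1.97 Å (bond order 0.32) and O6-C2 at 2.11 Å (bond order 0.30). There the two forming bonds have come 30% of their way on the mean; in its class, 50 steps computed alike, the median is 30% and eight of ten lie between 27% and 31%: this step lies at that median. Cut in two at their median reaction energy, -28.4 kcal/mol, these steps part so: the more downhill half has its saddle points at a median of 29%, the other half at 31%: in this class the bonds have come less far at the saddle points of the more downhill steps; this step is of the less downhill half. Three classes computed alike, in the order of their median reaction energies, each with that median and with the median of how far the bonds have come at its saddle points: a [4+2] cycloaddition of an alpha-oxoketene with an alkyne to a 4H-pyran-4-one, 244 steps: -58.4 kcal/mol, 24%; this step's class, 50 steps: -28.4 kcal/mol, 30%; a cheletropic loss of carbon monoxide from a cyclic ketone to a diene, 386 steps: +28.9 kcal/mol, 58%. On a next step of this step's class allow for 3 points to either side of the class's median: eight of ten or more of its steps lie within that; less far the more downhill that next step is. B3LYP-D3(BJ)/def2-SVP puts this step's reaction energy too high: on the same geometries ωB97M-V/def2-TZVP gives -35.7 kcal/mol. At ωB97M-V/def2-TZVP the median reaction energy for this step's class would be about -38 kcal/mol in place of -28.4 kcal/mol.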